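Before anything happens, you read the groups at the reacting atoms off the drawing: `O=[N+]([O-])c1ccc([C:9]#[CH:4])cc1.C[S:7][OH:6]>>C[S@@:7](/[CH:4]=[CH:9]/c1ccc([N+](=O)[O-])cc1)=[O:6]`. The step drawn here, read from left to right, is a syn addition of a sulfenic acid to an alkyne over five centres, giving the vinyl sulfoxide. What stands on the left? The alkyne has a para-nitrophenyl group on C9 and one hydrogen on C4, the terminal carbon. The sulfenic acid has a methyl group and O6 on S7, and H6 on O6. And on the right? You see one molecule, the vinyl sulfoxide, in which S7 carries the methyl group, O6 and C4. Which bonds are new? C4-S7 forms between the terminal carbon and the sulfur, and C9-H6 forms at the carbon bearing the aryl group. Which bond is gone? O6-H6 breaks, as H6 passes from O6 to C9. C9-C4, a triple bond in the alkyne, stands as a double bond in the product. On that double bond, C4 carries S7 and its own hydrogen, C9 carries the former H6 and the aryl group, and you find the sulfinyl and aryl groups drawn trans. O6 has a single bond to S7 in the acid and is drawn with a double bond to S7 in the product. S7 is a stereocentre in the product, drawn as one configuration.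

The energies are electronic, in the gas phase; reaction energies are differences between the separate, relaxed molecules of the two sides; the geometries come from B3LYP-D3(BJ)/def2-SVP and stay the same at both levels. From B3LYP-D3(BJ)/def2-SVP to ωB97M-V/def2-TZVP this step's reaction energy goes from -26.5 kcal/mol to -31.3 kcal/mol, a shift of -4.8 kcal/mol. Among the 289 steps counted for this class, the median shift is -4.4 kcal/mol and eight of ten fall between -5.1 kcal/mol and -2.8 kcal/mol; among those counted, this step lies inside that span. For a further step of this class, its reaction energy at B3LYP-D3(BJ)/def2-SVP less 4.4 kcal/mol stands for the one at ωB97M-V/def2-TZVP, give or take 1.6 kcal/mol, as far as that span reaches from the median; the margin is on the shift between the two levels alone, not on how accurate either level is. This step by the rule: -26.5 kcal/mol less 4.4 kcal/mol comes to -30.9 kcal/mol; the value computed at ωB97M-V/def2-TZVP is -31.3 kcal/mol, a gap of 0.4 kcal/mol, inside the margin.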